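As drawn in `[H]/[O+:3]=[C-:9]\[CH:5](C(N)=O)[C:4](=C)N>>C=[C:4](N)/[C:9]([OH:3])=[CH:5]/C(N)=O`, C4 bears an amino group and a methylene end, C5 bears a primary amide group and one hydrogen, and O3 bears one hydrogen. A carbon-carbon bond forms, a carbon-carbon bond breaks, a carbon-carbon single bond becomes a double bond and a carbon-oxygen double bond becomes a single bond: this step and the other members of its class, steps that start from one molecule, taken from a public data set and computed anew, share this pattern of bonds. In the steps of one class the same bonds change and the same ones share an atom; the members have at most 10 non-hydrogen atoms. The reactant is one neutral open-chain molecule. C5 is joined by single bonds to C4, C9 and the amide carbon. C9 has two neighbours, C5 and O3, and is drawn with a formal negative charge, while O3, doubly bonded to C9, is drawn with a formal positive charge. In the step, C9-C4 forms and C4-C5 breaks, so C4 with its two groups changes its point of attachment from C5 to C9. C9-O3 drops to a single bond, and C9-C5 rises to a double bond. The product carries no formal charges: C9 now bears a hydroxyl group at O3 and the carbon C4, and its new double bond to C5 stands next to the double bond of C4 to the methylene end. At the saddle point of this step, C4, C5 and C9 form a ring of three atoms, and O3 lies outside it. Gas phase, electronic energies, barriers from the minimum at the reactant end of the path; the geometries come from B3LYP-D3(BJ)/def2-SVP. +1.3 kcal/mol: by so much this step's barrier moves from B3LYP-D3(BJ)/def2-SVP, 33.6 kcal/mol, to ωB97M-V/def2-TZVP, 34.9 kcal/mol. The 62 steps of its class computed alike show +2.4 kcal/mol in the median for that change, eight of ten between +0.4 kcal/mol and +3.7 kcal/mol: this step lies inside that span. What carries over to a next step computed alike is the barrier at B3LYP-D3(BJ)/def2-SVP plus the class's median, with an allowance of 2.0 kcal/mol, as an estimate of the barrier at ωB97M-V/def2-TZVP: eight of ten or more of the counted steps lay inside. With nothing added this step's barriers at B3LYP-D3(BJ)/def2-SVP and at ωB97M-V/def2-TZVP lie 1.3 kcal/mol apart; with the median added the sum reads 36.0 kcal/mol and misses by 1.1 kcal/mol: within the allowance. This step belongs to the 62 steps counted.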